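`[CH:4]#[N+:2][CH2-:1].C/[CH:8]=[CH:7]/Sc1ccccc1`

Two bonds have to be made in this cycloaddition, C4-C8 and C1-C7, and no bond breaks: `[CH:4]#[N+:2][CH2-:1].C/[CH:8]=[CH:7]/Sc1ccccc1>>C[C@@H:8]1[CH:4]=[N:2][CH2:1][C@H:7]1Sc1ccccc1`. One reactant is the nitrile ylide `[CH:4]#[N+:2][CH2-:1]`, a chain of three atoms. Its terminal carbon C4 carries one hydrogen and is joined through N2 to the methylene end C1. As drawn, N2 bears a formal positive charge and C1 a formal negative charge, with a triple bond on one side of N2 and a single bond on the other. The other reactant is the vinyl sulfide `C/[CH:8]=[CH:7]/Sc1ccccc1`. A methyl group stands on C8, the sulfur atom with its phenyl ring stands on C7, and these two groups are drawn trans across the double bond C8-C7.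

The labels say which end meets which. C4 bonds to C8, the carbon with the methyl group, and C1 bonds to C7, the carbon with the sulfur. Each end of the chain thus takes a new carbon neighbour. In the same step C8-C7 drops to a single bond. N2-C1 is drawn as a single bond on both sides of the arrow. The triple bond of the ylide stands as a double bond in the product, and the product bears no formal charge.

The product `C[C@@H:8]1[CH:4]=[N:2][CH2:1][C@H:7]1Sc1ccccc1` is a five-membered ring, with three atoms from the ylide and two from the alkene. Reading round it from C4, a double bond leads to N2, then come C1, C7 and C8, and C8 is joined back to C4. C7 and C8 are neighbouring stereocentres as drawn. No hydrogen moves: C4 keeps its hydrogen, C1 keeps both of its hydrogens, and C7 and C8 keep one each. The methyl group and the phenyl sulfide group stay on their carbons throughout.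

Energies are electronic, at B3LYP-D3(BJ)/def2-SVP; the barrier is counted from the complex of the two partners; each number in a solvent rests on single points at the gas-phase geometries and is set against the gas phase; 0.5 kcal/mol or less counts as about the same. For the closing of this ring the calculation finds a barrier of 9.6 kcal/mol in the gas phase. With the conductor-like model, acetonitrile lowers the barrier by 0.3 kcal/mol; toluene lowers it by 0.1 kcal/mol: both count as about the same as in the gas phase. With SMD, acetonitrile lowers the barrier by 0.1 kcal/mol; toluene lowers it by 0.1 kcal/mol: both count as about the same as in the gas phase. For each solvent the two continuum models, the conductor-like one and SMD, give barriers within 0.5 kcal/mol of each other. The charges are IAO charges. The labelled atoms are C1, N2 and C4 of the ylide chain and C7 and C8 of the alkene, and at them C4-C8 and C1-C7 form and C8-C7 drops to a single bond. Signs aside, the labelled atoms bear 0.13 e less charge at the transition state than at the reactant end of the path. Of every 100 steps computed alike whose labelled atoms bear over 0.10 e less charge, signs aside, at the transition state, acetonitrile in the conductor-like model lowers the barrier in 31, leaves it about the same in 36 and raises it in 33: this step is one of the 36 with about the same barrier; in SMD acetonitrile leaves this step's barrier about the same.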